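The reaction as drawn is `CNc1ncnc2c1c(C#N)cn2[C@H]1O[C@H](CO)[C@@H]([OH:8])[C@@]1(C)O.CN(C)c1cc[n+:9]([C:1](C)=O)cc1.CC(C)C(=O)[O-:3]>>CNc1ncnc2c1c(C#N)cn2[C@H]1O[C@H](CO)[C@@H]([O:8][C:1](C)=O)[C@@]1(C)O.CC(C)C(=O)[OH:3].CN(C)c1cc[n:9]cc1`. The substrate has a five-membered ring with one oxygen atom in it. One ring carbon bears a hydroxymethyl group, and another bears a methyl group and a hydroxyl group. The hydroxyl O8-H8 stands on the ring carbon next to that second one. In the acetyl dimethylaminopyridinium, the acetyl carbon C1 is bonded to the ring nitrogen N9, which carries the formal positive charge, and a dimethylamino group stands opposite N9 on the ring. The isobutyrate carries the formal negative charge on its carboxylate, and O3 is one of the two oxygens there. In the products O8 bears the acetyl group, O3 bears the former H8 in neutral isobutyric acid, and the dimethylaminopyridine is neutral. O8-C1 and H8-O3 form; C1-N9 and O8-H8 break. The change drawn is an acyl transfer from an acyl pyridinium ion to an alcohol, with a carboxylate taking the proton.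

The forecaster was given the structures, the bonds that change, the method and what was asked, and no number. The forecaster reasoned that the acetyl dimethylaminopyridinium would be a very strong acylating agent with a weak C1-N9 bond. It assumed a tightly bound ion pair in the gas phase on the reactant side, lying low in energy. The forecaster thought that reorganising part of the electrostatic attraction would cost energy. It expected a small added cost from the quaternary carbon beside the hydroxyl. The forecaster judged that these points would fix the height of the barrier. It reasoned that the pyridine nitrogen would depart fully only once the oxygen had bonded. C1-N9 should then be stretched at the saddle point and remain intact. A carboxylate in the gas phase was thought to be a strong base. The forecaster reasoned that developing oxonium character on O8 would make H8 very acidic. The proton should therefore be largely transferred at the transition state, with H8-O3 only somewhat longer than the hydroxyl bond of the acid product.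

OrbMol v2 (a neural network potential) yielded both energies and geometries. The potential was trained to match ωB97M-V with def2-TZVPD. A small network taught on like steps at the potential's target DFT level adjusted the electronic energies and left the geometries unchanged. Numbers mean gas-phase electronic energy, counted from the minimum at the start of the path; at the reactant end the molecules form a single complex. This step has an energy change of -16.8 kcal/mol between the two end minima, with the products together as one complex. For the transition state the calculation yields an activation barrier of 7.9 kcal/mol; the blind forecast of 10.0 kcal/mol for the barrier lies 2.1 kcal/mol over the calculated value. A single conformer and arrangement of the partners was followed, and a lower one may exist.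

Now the bonds themselves. The bond orders are Wiberg's, from GFN2-xTB. The ester of the product shows an O8-C1 separation of 1.37 Å at the product end. The saddle point carries O8-C1 measuring 2.07 Å in the transition state and O8-C1 with a bond order of 0.23. The hydroxyl of the substrate has O8-H8 measuring 1.00 Å at the reactant end. The optimised saddle point has O8-H8 of length 1.15 Å in the transition state and O8-H8 with a bond order of 0.46. In the acid the computed structure shows H8-O3 measuring 0.98 Å at the path's product end. The proton's contact with the carboxylate oxygen appears as H8-O3 with a bond order of 0.36 at the saddle point and an H8-O3 distance of 1.26 Å at the saddle point. The forecast of 1.12 Å for H8-O3 is 0.14 Å shorter than the calculated value. The bond to the pyridine nitrogen has C1-N9 at 1.46 Å at the reactant end. Its saddle-point values are a C1-N9 distance of 1.52 Å at the saddle and C1-N9 with a bond order of 0.84. The forecast of 1.70 Å for C1-N9 is 0.18 Å longer than the calculated value. Zero-point energy is missing from the electronic energies, and a hydrogen moves in this step. A hydrogen bond that is not drawn joins a hydroxyl hydrogen that stays on its atom to an oxygen (two bonds from O3) at all three points. The path ends with the pyridine off the carbon, and a shallow adduct in between cannot be ruled out at the reference level.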